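The diene `[CH2:5]=[CH:3][C:2](=[CH2:4])C=O` carries a formyl group on C2, and the diene `C=CC(=C)Br` carries a bromine atom on that same carbon. Both meet the same aldehyde, `[O:1]=[CH:9]Cc1cc(F)cc(F)c1`, with its carbonyl carbon C9, its carbonyl oxygen O1, and a methylene group leading from C9 to a difluorinated benzene ring. The reaction as drawn for the formyl member is `O=C[C:2]([CH:3]=[CH2:5])=[CH2:4].Fc1cc(F)cc(C[CH:9]=[O:1])c1>>O=C[C:2]1=[CH:3][CH2:5][C@@H:9](Cc2cc(F)cc(F)c2)[O:1][CH2:4]1`. C5-C9 forms at one end of the diene, C4-O1 forms at the other, and a ring of six atoms closes. C3-C2 rises to a double bond, while C2-C4, C3-C5 and C9-O1 each drop to a single bond. The varied group thus sits on C2, an atom that takes no new bond to the aldehyde, next to the terminus C4 that receives O1.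

From these structures one would expect the bromo group to be a weak and mixed influence. It would pull inductively and push a little through its lone pairs. The diene should then stay close to an unsubstituted diene in reactivity. The formyl group should lower the empty orbital of the diene and concentrate that orbital on C4. The forecaster reasoned that O1 would bond exactly there. The forecaster argued that conjugation with the emerging C2-C3 double bond would bring part of the product's stabilisation into the transition state. The forecaster concluded that the formyl member would have the lower barrier and put a figure on the gap.

What follows is electronic energy at ωB97M-V/def2-TZVP on geometries from B3LYP-D3(BJ)/def2-SVP in the gas phase, with each barrier counted from the separated molecules, wherever nothing else is named. The blind forecast that the formyl member would have the lower barrier holds: the barrier in electronic energy above the separated molecules at ωB97M-V/def2-TZVP//B3LYP-D3(BJ)/def2-SVP in the gas phase for the formyl member, 18.6 kcal/mol, is lower than that for the bromo member, 24.1 kcal/mol. For the size of the gap, the blind forecast of 3.0 kcal/mol for the gap by which the formyl member would lie below the other, both barriers taken in electronic energy above the separated molecules at ωB97M-V/def2-TZVP//B3LYP-D3(BJ)/def2-SVP in the gas phase, came out 2.5 kcal/mol too small. In the calculation, the barrier in electronic energy above the separated molecules at ωB97M-V/def2-TZVP//B3LYP-D3(BJ)/def2-SVP in the gas phase of the formyl member lies 5.5 kcal/mol below that of the bromo member.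

Both transition states are endo, with the reacting atoms in a ring of six atoms. By bond order is meant the Wiberg bond order in the IAO basis, by charge the IAO charge, at B3LYP-D3(BJ)/def2-SVP. The two members are about the same in the mean share of their change in bond order that the two forming bonds have made, the charge on C5, the charge on C9 and the charge on O1, all at the transition state. C4 stands next to the varied group, and at this atom the formyl member shows -0.11 e on C4 at the transition state of the formyl member, the bromo member -0.13 e on C4 at the transition state of the bromo member. How evenly the two bonds change is the next question. The synchronicity at the transition state of the formyl member, 0.94, is larger than that at the transition state of the bromo member, 0.88. The transition state is central in both members. Where the step ends, the reaction energy in electronic energy between the separate, relaxed molecules of the two sides at ωB97M-V/def2-TZVP//B3LYP-D3(BJ)/def2-SVP in the gas phase for the bromo member, -30.4 kcal/mol, is higher than that for the formyl member, -33.0 kcal/mol. Turning to a second pair of barriers, the barrier in electronic energy above the separated molecules at B3LYP-D3(BJ)/def2-SVP in the gas phase for the bromo member, 17.1 kcal/mol, is higher than that for the formyl member, 11.9 kcal/mol.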